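The forecaster's opening thought goes to the ring on the left of this scheme: `C[N:2]1[C:9](=[O:8])[C:1](=[O:4])[CH:10]=[C:6]1c1ccc(-c2ccoc2)cc1>>C/[N:2]=[C:6](\c1ccc(-c2ccoc2)cc1)[CH:10]=[C:1]=[O:4].[C-:9]#[O+:8]`.

The ring has five members: N2, C9, C1, C10 and C6. N2 bears a methyl group, C9 and C1 are neighbouring carbonyl carbons, and C6 bears an aryl group that carries a furan ring. On the right, C9 and O8 stand apart as carbon monoxide, and the remaining atoms form an open chain, with N2 doubly bonded to C6, the C10-C6 double bond now a single bond, and a ketene at C1. Both ring bonds to C9, N2-C9 and C9-C1, break. As drawn, from left to right, this step is a loss of carbon monoxide from a pyrrole-2,3-dione to an imidoylketene.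

What should the two breaking bonds look like at the saddle point? The forecaster reasoned that a bond between two carbonyl carbons would be weak and polarised toward both oxygens. The forecaster expected C9-C1 to stretch furthest. The forecaster pictured N2-C9 as an amide bond with partial double-bond character. That bond should lag behind and stay rather short at the saddle point.

Where along the path should the saddle point lie? The forecaster reasoned that the open chain and carbon monoxide would lie above the ring in energy. The forecaster concluded that the transition state should be central.

How high should the climb be? The forecaster thought that the aryl group and its furan ring would conjugate with the forming imine and ease the cost. The forecaster expected the forming ketene to gain conjugation as well. The forecaster judged that the lost amide conjugation and a strong carbon-carbon bond should still weigh against that help. From these considerations the forecaster guessed one figure for the barrier.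

Now the calculation takes over. The path has a single stage.

Take the bond from C9 to nitrogen. The optimised structures have N2-C9 at 1.40 Å at the reactant end of the path and N2-C9 at 2.08 Å at the transition state. The forecast of 1.72 Å for N2-C9 was 0.36 Å too short.

On the other side of C9, the calculation has C9-C1 at 1.57 Å at the reactant end of the path and C9-C1 at 2.31 Å at the transition state. The forecast of 2.05 Å for C9-C1 was 0.26 Å too short.

What has happened to the electrons by then? One convention comes in here: by bond order is meant the Wiberg bond order in the IAO basis, by charge the IAO charge, at B3LYP-D3(BJ)/def2-SVP. The two ring bonds to C9 carry a bond order of 0.33 for N2-C9 at the transition state and a bond order of 0.22 for C9-C1. Around them, the chain carries a bond order of 1.67 for N2-C6, a bond order of 1.14 for C10-C6 and a bond order of 1.52 for C1-C10. The two bonds to oxygen carry a bond order of 2.31 for C9-O8 and a bond order of 2.00 for C1-O4. The departing carbon shows up as C9 with a charge of 0.37 e at the reactant end of the path and C9 with a charge of 0.16 e at the transition state. Its carbonyl neighbour appears as C1 with a charge of 0.30 e at the reactant end of the path and C1 with a charge of 0.44 e at the transition state. The nitrogen appears as N2 with a charge of -0.17 e at the reactant end of the path and N2 with a charge of -0.23 e at the transition state.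

How far have the breaking bonds travelled? N2-C9 stands at 72% of its change in bond order, and C9-C1 stands at 75% of its change in bond order. The two breaking bonds have made 74% of their change in bond order on average, with a synchronicity of 0.98 at the transition state. The blind forecast that the transition state would be central does not hold: the transition state is late.

What remains is the energy. What follows is electronic energy at M06-2X/def2-TZVP on geometries from B3LYP-D3(BJ)/def2-SVP in the gas phase wherever nothing else is named, with each barrier counted from the minimum at the reactant end of the path. The calculation arrives at a reaction energy in electronic energy between the minima at the two ends of the path at M06-2X/def2-TZVP//B3LYP-D3(BJ)/def2-SVP in the gas phase that comes to 29.5 kcal/mol.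

How much does a continuum around the molecule matter? Going from the gas phase to a conductor-like polarizable continuum model of toluene at B3LYP-D3(BJ)/def2-SVP, in electronic energy, raises the barrier, counted from the reactant at its lowest located minimum, by 2.9 kcal/mol. Going from the gas phase to a conductor-like polarizable continuum model of acetonitrile at B3LYP-D3(BJ)/def2-SVP, in electronic energy, raises the barrier, counted from the reactant at its lowest located minimum, by 5.5 kcal/mol.

Now the height of the climb itself. On the geometries optimised at B3LYP-D3(BJ)/def2-SVP, the saddle point's and those of the minima on both sides, the barrier in electronic energy above the minimum at the reactant end of the path in the gas phase comes to 45.7 kcal/mol at B3LYP-D3(BJ)/def2-SVP, 43.7 kcal/mol at B3LYP/6-31G(d), 46.8 kcal/mol at ωB97X-D/6-311+G(d,p), 51.4 kcal/mol at ωB97X-D/def2-SVP and 43.5 kcal/mol at M06-2X/def2-TZVP. The blind forecast of 35.0 kcal/mol for the barrier in electronic energy above the minimum at the reactant end of the path at M06-2X/def2-TZVP//B3LYP-D3(BJ)/def2-SVP in the gas phase was 8.5 kcal/mol too low.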